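A: Start from the reactant as drawn, `C[C:1](=[CH2:8])[O:3][CH2:7]/[CH:5]=[CH:4]/CO`. C1 bears a methyl group, the methylene end C8 and the ether oxygen O3. O3 is joined to the methylene C7, C7 to C5, and C5 to C4, which bears a hydroxymethyl group.

B: And the product?

A: It is `C[C:1]([CH2:8][C@@H:4](CO)[CH:5]=[CH2:7])=[O:3]`. C8-C4 forms and O3-C7 breaks. C1-O3 rises to a double bond, and so does C7-C5. C8-C1 drops to a single bond, and so does C5-C4. What remains is a methyl ketone with a vinyl group on C4.

B: What shape do the reacting atoms take at the saddle point?

A: A ring of six atoms, in the boat form.

B: What would one expect from the structures alone?

A: The forecaster reasoned that a cyclic shift over six atoms should run as a single event, with no intermediate. It expected the methyl group on C1 to ease the climb, since the carbonyl group that develops would be that of a ketone. It thought that the boat should cost extra against a chair, so it expected a barrier raised by that cost. On timing, the forecaster argued that the ether bond would already be stretched while the new carbon-carbon bond would still be long. It pictured a saddle point roughly midway in the overall reorganisation.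

B: Then walk the path. Which conventions apply?

A: Two of them. For the energies, energies are given in electronic energy at B3LYP-D3(BJ)/def2-SVP in the gas phase, unless something else is named, and a barrier is counted from the minimum at the reactant end of the path. For the bonds, by bond order is meant the Wiberg bond order in the IAO basis.

B: Where do the ether bond and the carbon-carbon contact stand near the start of the stretch?

A: 24% into the stretch of the path in which the bonds change, the electronic energy at B3LYP-D3(BJ)/def2-SVP in the gas phase stands at 24.9 kcal/mol above the minimum at the reactant end of the path; C8-C4 is 2.61 Å long (bond order 0.12), O3-C7 is 1.76 Å long (0.63).

B: How high is the top?

A: The path passes over a 28.8 kcal/mol barrier in electronic energy above the minimum at the reactant end of the path at B3LYP-D3(BJ)/def2-SVP in the gas phase. A single-point energy on the same geometry yields a 35.5 kcal/mol barrier in electronic energy above the minimum at the reactant end of the path at ωB97M-V/def2-TZVP//B3LYP-D3(BJ)/def2-SVP in the gas phase.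

B: And against the blind number?

A: The blind forecast of 32.0 kcal/mol for the barrier in electronic energy above the minimum at the reactant end of the path at B3LYP-D3(BJ)/def2-SVP in the gas phase came out 3.2 kcal/mol too high.

B: Where on the stretch does that top lie?

A: The transition state lies at 42% of the stretch of the path in which the bonds change. As to its character, the blind forecast that the transition state would be central holds: judged by how far the bond changes have come, the transition state is central.

B: Which of the two bonds is further along there?

A: At the transition state, C8-C4 is less advanced than O3-C7. For the midpoints of the two changes, O3-C7 is half changed at 35% of the stretch of the path in which the bonds change, and C8-C4 is half changed at 57% of that stretch.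

B: So what about the sequence?

A: The blind forecast that O3-C7 would change before C8-C4 along the path holds: along the path O3-C7 changes before C8-C4.

B: Is there any pause between the two changes?

A: Concerning the profile, the forecast that the path would run in one stage holds: the path runs in one stage.

B: Last, look at the product end: what do the new carbon-carbon bond and the old ether contact look like there?

A: 98% into the stretch of the path in which the bonds change, the electronic energy at B3LYP-D3(BJ)/def2-SVP in the gas phase stands at 0.4 kcal/mol below the minimum at the reactant end of the path; C8-C4 is 1.69 Å long (bond order 0.90), O3-C7 is 2.49 Å long (0.02).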